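Let us look at what is on the board: a five-membered carbon ring with its substituents, in the step `CCOC(=O)[C:8]1=[CH:1][CH:3]=[CH:5][C@:7]1(C)[CH:9]=O>>CCOC(=O)[C:8]1=[C:7](C)[C@@H:5]([CH:9]=O)[CH:3]=[CH:1]1`. C7 is the quaternary ring carbon, and it bears a methyl group and the formyl carbon C9. Its neighbour C8 bears the ethyl ester group. Its other neighbour C5 bears one hydrogen. Reading the drawing, we see that C9-C5 forms and C9-C7 breaks. In the drawing C7-C8 rises to a double bond and C3-C1 rises to a double bond, while C5-C3 drops to a single bond and C1-C8 drops to a single bond. The methyl group stays on C7 and the ester group stays on C8. As drawn, from left to right, this step is a [1,5]-sigmatropic shift of an acyl group around a cyclopentadiene ring.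

What would one expect from the structures alone? The forecaster reasoned that the two bond changes would be coupled through one cyclic transition state. It pictured C9 bridging C5 and C7 at roughly equal distances. The forecaster judged that no discrete intermediate should form, so the path should run in one stage with the two bonds changing together. The forecaster expected a formyl carbon to migrate much more easily than a simple alkyl group. It reasoned that the pi system of the formyl group would overlap with the ring density at C5 and C7 and would stabilise the transition state. The barrier should therefore lie well below that of an alkyl shift. The forecaster argued that the symmetry of the bridging geometry would keep the transition state close to the middle, with the two bond changes synchronous.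

Let us now follow the path from the reactant end to the product end. Barriers are counted from the minimum at the reactant end of the path; unless something else is named they are given in electronic energy, in the gas phase, at B3LYP-D3(BJ)/def2-SVP. Charges are IAO charges and bond orders are Wiberg bond orders in the IAO basis. We keep our eyes on C9 and the ring carbons C5 and C7. 24% into the stretch of the path in which the bonds change, the electronic energy at B3LYP-D3(BJ)/def2-SVP in the gas phase stands at 7.4 kcal/mol above the minimum at the reactant end of the path; C9-C5 is 2.13 Å long (bond order 0.15), C9-C7 is 1.64 Å long (0.77).

Where does the transition state lie? The transition state lies at 43% of the stretch of the path in which the bonds change. The blind forecast that the transition state would be central holds: judged by how far the bond changes have come at the transition state, 50% on average (under 40% early, over 60% late), the transition state is central; the per cent of the stretch says where it lies on the way, which is another measure.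

How high is the saddle point? The calculation gives a 14.6 kcal/mol barrier in electronic energy above the minimum at the reactant end of the path at ωB97M-V/def2-TZVP//B3LYP-D3(BJ)/def2-SVP in the gas phase. Right beside it stands a 14.1 kcal/mol barrier in electronic energy above the minimum at the reactant end of the path at B3LYP-D3(BJ)/def2-SVP in the gas phase. The blind forecast of 21.0 kcal/mol for the barrier in electronic energy above the minimum at the reactant end of the path at B3LYP-D3(BJ)/def2-SVP in the gas phase came out 6.9 kcal/mol too high.

As for the sequence of C9-C5 and C9-C7, the blind forecast that the two bonds would change together along the path is left without a verdict here. Now the shape of the profile. The forecast that the path would run in one stage holds: the path has a single stage.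

We turn again to C9-C5 and C9-C7. 76% into the stretch of the path in which the bonds change, the electronic energy at B3LYP-D3(BJ)/def2-SVP in the gas phase stands at 5.1 kcal/mol above the minimum at the reactant end of the path; C9-C5 is 1.59 Å long (bond order 0.84), C9-C7 is 2.21 Å long (0.10). At 76% of that stretch the path is not yet at its end: the energy there lies 4.9 kcal/mol above the minimum at the product end of the path. The step carries a 0.2 kcal/mol reaction energy in electronic energy between the minima at the two ends of the path at B3LYP-D3(BJ)/def2-SVP in the gas phase.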